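Draw the two partners and look at what hangs where. One is the azomethine ylide `C/[N+:4]([CH2-:6])=[CH:8]\[C:2](C)=O`. Its nitrogen N4 carries a methyl group and the formal positive charge. One end of the ylide, C6, is a bare methylene carbon with the formal negative charge. The other end, C8, is double-bonded to N4 in the drawing and carries an acetyl group, whose carbonyl carbon is C2. The other partner is the internal alkyne `C[C:5]#[C:9]CC#N`. Its two triple-bonded carbons look alike at a glance, but they do not carry the same group: C5 has a methyl group, and C9 has a cyanomethyl group, with the cyano group one methylene away from the triple bond.

Both ends of the ylide have to find a carbon of the alkyne, and that can happen in two ways. Path 2 is drawn as `C/[N+:4]([CH2-:6])=[CH:8]\[C:2](C)=O.C[C:5]#[C:9]CC#N>>C[N:4]1[CH2:6][C:5](C)=[C:9](CC#N)[C@@H:8]1[C:2](C)=O`: C8-C9 forms and C6-C5 forms, which puts the cyanomethyl group on the ring carbon next to the acetyl-bearing carbon. Path 1 is drawn as `C/[N+:4]([CH2-:6])=[CH:8]\[C:2](C)=O.C[C:5]#[C:9]CC#N>>C[N:4]1[CH2:6][C:9](CC#N)=[C:5](C)[C@@H:8]1[C:2](C)=O`: C8-C5 forms and C6-C9 forms, which puts the methyl group there instead. The products are `CC(=O)[C@H]1C(CC#N)=C(C)CN1C` on path 2 and `CC(=O)[C@H]1C(C)=C(CC#N)CN1C` on path 1. Each is a five-membered ring with one nitrogen, and the triple bond of the alkyne ends up as the double bond of that ring, while the N4-C8 double bond drops to a single bond.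

A forecaster looked at these structures with no numbers in hand. The forecaster judged that the alkyne would be only mildly unsymmetrical since neither side group was conjugated with the triple bond. It reasoned that the methyl and cyanomethyl groups would act in opposite senses and nearly cancel. The forecaster reasoned that the acetyl group would pull charge toward itself and concentrate nucleophilic drive on C6, but that last point is probably mistaken, as such a pull draws negative charge away from C6. The forecaster thought that the electronic terms would be too weak to settle the choice. Path 2 would bring the acetyl group and the cyanomethyl group onto adjacent forming centres, and that should cost some energy. Path 1 would pair the acetyl-bearing C8 with the small methyl-bearing C5, and it would leave the open C6 to meet C9. The forecaster expected that path 1 would have the lower barrier.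

The setting, unless another is named: electronic energy, ωB97M-V/def2-TZVP//B3LYP-D3(BJ)/def2-SVP, the gas phase, with a barrier measured from the separated molecules. The blind forecast that path 1 would have the lower barrier does not hold: the barrier in electronic energy above the separated molecules at ωB97M-V/def2-TZVP//B3LYP-D3(BJ)/def2-SVP in the gas phase on path 2, 5.2 kcal/mol, and that on path 1, 4.8 kcal/mol, are about the same.

Put as a single gap, the barrier in electronic energy above the separated molecules at ωB97M-V/def2-TZVP//B3LYP-D3(BJ)/def2-SVP in the gas phase of path 1 and that of path 2 lie 0.4 kcal/mol apart, which counts as about the same. Path 1 and path 2 lie too close to name a winner.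

What do the two transition states look like? By bond order is meant the Wiberg bond order in the IAO basis, at B3LYP-D3(BJ)/def2-SVP. Take path 2 with its new bonds to C9 and C5: C8-C9 has made 21% of its change in bond order at the transition state of path 2, and C6-C5 has made 28% of its change in bond order. Path 1 makes its new bonds to C5 and C9: C8-C5 has made 21% of its change in bond order at the transition state of path 1, and C6-C9 has made 29% of its change in bond order. The two paths are about the same in the mean share of their change in bond order that the two forming bonds have made and the synchronicity, all at the transition state. The transition state is early in both paths. The acetyl group has the s-cis shape in both transition states.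

Now the products. The two rings carry the same groups, and they differ in which alkene carbon holds the methyl group and which holds the cyanomethyl group. For the whole conversion of the starting pair into these rings, the reaction energy in electronic energy between the separate, relaxed molecules of the two sides at ωB97M-V/def2-TZVP//B3LYP-D3(BJ)/def2-SVP in the gas phase on path 2, -76.8 kcal/mol, and that on path 1, -76.5 kcal/mol, are about the same.

A second look at the two barriers comes from the geometry level: the barrier in electronic energy above the separated molecules at B3LYP-D3(BJ)/def2-SVP in the gas phase on path 2, 2.0 kcal/mol, and that on path 1, 1.3 kcal/mol, are about the same.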